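How high is the barrier for this ring closure, and what does its transition state look like?

On seeing `C/[CH:9]=[CH:4]/CCC/[CH:5]=[CH:6]/[C:2](F)=[CH2:7]>>C[C@@H:9]1[CH2:7][C:2](F)=[CH:6][C@@H:5]2CCC[C@H:4]21`, the forecaster thought of a poorly matched pair of reacting units. As drawn, from left to right, this step is an intramolecular Diels-Alder reaction. Let us read the drawing slowly before any number comes in. C7-C2 and C6-C5 are drawn as double bonds, joined through C2-C6, and a fluorine sits on C2. That four-carbon unit is the diene. C9-C4 is the other double bond, with a methyl group on C9. Three methylene carbons tie C4 to C5. Two bonds form, C7-C9 and C5-C4. C2-C6 rises to a double bond, and C7-C2, C6-C5 and C9-C4 each drop to a single bond. The product carries a six-membered ring fused to a five-membered ring. The saddle point discussed here has a trans ring fusion.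

The forecaster reasoned that a plain alkene with no activating group would pair badly with this diene. The forecaster judged the fluorine a mild influence on that diene. It reasoned that the short tether would have to bend to reach the trans fusion. The forecaster inferred its barrier from these points. The forecaster expected the two new bonds to close unevenly. It reasoned that the tether would pull C5-C4 short at the saddle point. The forecaster argued that the methyl group on C9 and the fluorinated end of the diene would resist close approach, so that C7-C9 should stay long. The forecaster concluded that both distances would stay well away from final bond lengths with the pi systems largely intact, so that the transition state should be central.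

Now we can open the calculation. The setting, unless another is named: electronic energy, ωB97M-V/def2-TZVP//B3LYP-D3(BJ)/def2-SVP, the gas phase, with a barrier measured from the reactant at its lowest located minimum. Start with the height of the climb. One set of structures, the saddle point and the minima on both sides as optimised at B3LYP-D3(BJ)/def2-SVP, gives a barrier in electronic energy above the reactant at its lowest located minimum in the gas phase of 27.2 kcal/mol at B3LYP-D3(BJ)/def2-SVP, 25.0 kcal/mol at PBE0-D3(BJ)/def2-SVP, 26.8 kcal/mol at PBE0-D3(BJ)/def2-TZVP, 30.4 kcal/mol at ωB97X-D/def2-SVP and 31.6 kcal/mol at ωB97M-V/def2-TZVP. The blind forecast of 28.0 kcal/mol for the barrier in electronic energy above the reactant at its lowest located minimum at ωB97M-V/def2-TZVP//B3LYP-D3(BJ)/def2-SVP in the gas phase was 3.6 kcal/mol too low. Continuum media come next, and at B3LYP-D3(BJ)/def2-SVP, in electronic energy, the SMD (solvation model based on density) continuum model of toluene in place of the gas phase moves the barrier, counted from the reactant at its lowest located minimum, by 0.3 kcal/mol: the two values count as about the same; likewise, at B3LYP-D3(BJ)/def2-SVP, in electronic energy, the SMD (solvation model based on density) continuum model of acetonitrile in place of the gas phase moves the barrier, counted from the reactant at its lowest located minimum, by 0.1 kcal/mol: the two values count as about the same. Over the whole step, the calculation gives a reaction energy of -35.2 kcal/mol at ωB97M-V/def2-TZVP//B3LYP-D3(BJ)/def2-SVP in the gas phase, in electronic energy, between the reactant and the product, each at its lowest located minimum. The path runs in one stage.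

Now the geometry. Take C7-C9: the optimised structure has a C7-C9 distance of 2.30 Å at the transition state. The forecast of 2.40 Å for C7-C9 was 0.10 Å too long, which counts as a hit. Turn to C5-C4, with a C5-C4 distance of 2.18 Å. The forecast of 2.15 Å for C5-C4 was 0.03 Å too short, which counts as a hit. At the other end of the path the new bonds stand at a C7-C9 distance of 1.54 Å at the product end of the path and a C5-C4 distance of 1.53 Å. The saddle point has a single imaginary frequency of 487i cm-1, and of the stretching of the two forming bonds in the imaginary mode, C7-C9 makes up 56%.

One convention before we go on: charges are IAO charges and bond orders are Wiberg bond orders in the IAO basis, at B3LYP-D3(BJ)/def2-SVP. So how far along is this structure? Here the bond order of C7-C9 at the transition state, 0.35, and that of C5-C4, 0.37, are about the same. Around them, the calculation shows a bond order of 1.48 for C7-C2 at the transition state, a bond order of 1.46 for C6-C5 and a bond order of 1.49 for C9-C4. The remaining bond shows a bond order of 1.34 for C2-C6. The two forming bonds have made 36% of their change in bond order on average, and at the transition state, C5-C4 and C7-C9 are about equally far along. The blind forecast that the transition state would be central does not hold: the saddle point is early.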